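Bonds to sort out in `O=[S@:4]1[CH2:1][C:7](Cl)=[CH:3][CH2:2][O:8]1>>O=[S:4]=[O:8].Cl[C:7](=[CH2:1])[CH:3]=[CH2:2]`: C1-S4 and C2-O8 break. The step drawn here, read from left to right, is a retro-hetero-Diels-Alder loss of sulfur dioxide from a sultine to a diene.

Reactant first. It is a ring of six atoms, S4, C1, C7, C3, C2 and O8, with sulfur and oxygen bonded to each other inside the ring. S4 is a stereocentre as drawn: it carries a doubly bonded oxygen outside the ring, and its two ring neighbours are C1 and O8. C1 and C2 are both methylene carbons. C1 links S4 to C7, and C2 links O8 to C3. The ring has one carbon-carbon double bond, C7-C3, with chlorine on C7 and a single hydrogen on C3. No atom carries a formal charge on either side of the arrow.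

Nothing forms between atoms that start out unbonded. Four other bonds keep their atoms and change order. C1-C7 rises to a double bond. C3-C2 rises to a double bond. O8-S4 rises to a double bond. C7-C3 drops to a single bond. The two breaks touch neither the chlorine nor any hydrogen: C7 keeps its chlorine, C3 its hydrogen, and C1 and C2 keep two hydrogens each. At the saddle point the reacting atoms form a ring of six atoms, and the transition state is exo.

What is new is two separate molecules. S4 now bears two doubly bonded oxygens, one of them O8, and the four carbons form an open chain with a double bond at each end, the methylene ends being C1 and C2.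

On geometries from B3LYP-D3(BJ)/def2-SVP throughout: electronic energies in the gas phase, with barriers from the reactant at its lowest located minimum. +5.0 kcal/mol: by so much this step's barrier moves from B3LYP-D3(BJ)/def2-SVP, 21.1 kcal/mol, to ωB97M-V/def2-TZVP, 26.1 kcal/mol. In its class, 78 steps computed alike, the same change comes to +5.6 kcal/mol in the median and to between +3.5 kcal/mol and +8.1 kcal/mol in eight of ten: this step lies inside that span. Add the class's median to a barrier at B3LYP-D3(BJ)/def2-SVP: in eight of ten or more of these steps the sum lay within 2.5 kcal/mol of the barrier at ωB97M-V/def2-TZVP; on a next step of the class allow for as much. This step's own sum, 26.7 kcal/mol, misses its barrier at ωB97M-V/def2-TZVP by 0.6 kcal/mol: within the allowance.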